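Seeing `C[C:9](=[CH2:2])[C:7](F)=[CH2:6].c1cc(C[CH:3]=[O:5])ccn1>>C[C:9]1=[C:7](F)[CH2:6][C@H:3](Cc2ccncc2)[O:5][CH2:2]1`, the forecaster thought first that an aldehyde with only a pyridyl-bearing alkyl chain would be an unactivated partner. The step drawn here, read from left to right, is a hetero-Diels-Alder reaction of a diene with a heterodienophile. Partner A is `[CH2:2]=[C:9](C)[C:7](=[CH2:6])F`, which bears C2, C6, C7 and C9, and partner B is `[O:5]=[CH:3]Cc1ccncc1`, which bears C3 and O5. In the drawing, C6-C3 and C2-O5 are the two new bonds, and they close a six-membered ring of C2, C9, C7, C6, C3 and O5. C3-O5 drops to a single bond, C6-C7 and C9-C2 drop to single bonds, and C7-C9 rises to a double bond. The fluorine stays on C7, the methyl group on C9 and the pyridylmethyl group on C3.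

The forecaster reasoned that the carbon-oxygen pi bond would be poorly matched to a neutral diene. The forecaster reasoned that the fluorine and the methyl group would polarize the diene somewhat, and that neither should strongly activate it. The barrier was expected to stand above that of the corresponding all-carbon case, since the gain from the new carbon-oxygen sigma bond should be limited. The forecaster reasoned that C3 would be the electrophilic site. C6 should be the more nucleophilic terminus because the lone pairs of the fluorine on C7 should push electron density onto it. The forecaster expected C6-C3 to be the shorter of the forming bonds at the transition state, and it expected C2-O5 to stay long because oxygen should be a poor partner at that stage. The forecaster concluded that one advanced bond, one long bond and a partly stretched carbonyl bond would put the transition state in the middle of the path.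

The calculation now takes over, beginning with the energies. The level is B3LYP-D3(BJ)/def2-SVP in the gas phase, the energies are given in free energy (harmonic, 1 atm) and a barrier is counted from the separated molecules, unless something else is named. The overall step comes with a reaction energy that comes to -10.7 kcal/mol between the separate, relaxed molecules of the two sides, in free energy (harmonic, 1 atm) at B3LYP-D3(BJ)/def2-SVP in the gas phase. For the climb, the electronic picture has a barrier of 14.8 kcal/mol above the separated molecules, in electronic energy at B3LYP-D3(BJ)/def2-SVP in the gas phase. Energies recomputed on the same geometries give a barrier of 36.5 kcal/mol above the separated molecules, in free energy (harmonic, 1 atm) at B3LYP-D3(BJ)/def2-TZVP//B3LYP-D3(BJ)/def2-SVP in the gas phase. A further functional arrives at a barrier of 36.9 kcal/mol above the separated molecules, in free energy (harmonic, 1 atm) at ωB97X-D/6-311+G(d,p)//B3LYP-D3(BJ)/def2-SVP in the gas phase. That functional with another basis set reaches a barrier of 38.8 kcal/mol above the separated molecules, in free energy (harmonic, 1 atm) at ωB97X-D/def2-TZVP//B3LYP-D3(BJ)/def2-SVP in the gas phase. The reference figure for this step is a barrier of 31.2 kcal/mol above the separated molecules, in free energy (harmonic, 1 atm) at B3LYP-D3(BJ)/def2-SVP in the gas phase. The blind forecast of 28.0 kcal/mol for the barrier in free energy (harmonic, 1 atm) above the separated molecules at B3LYP-D3(BJ)/def2-SVP in the gas phase was 3.2 kcal/mol too low.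

On the shape of the path, the path has a single stage. The saddle point carries a single imaginary frequency of 569i cm-1. Two points on the path describe the carbon-carbon bond: a C6-C3 distance of 1.54 Å at the product end of the path and a C6-C3 distance of 1.97 Å at the transition state. The forecast of 2.05 Å for C6-C3 was 0.08 Å too long, which counts as a hit. The carbon-oxygen bond has a C2-O5 distance of 1.42 Å at the product end of the path and a C2-O5 distance of 2.13 Å at the transition state. The forecast of 2.45 Å for C2-O5 was 0.32 Å too long.

Deforming the molecules has its price, with 26.2 kcal/mol of electronic energy to distort partner A into its transition-state shape at B3LYP-D3(BJ)/def2-SVP in the gas phase. Partner B asks for 16.4 kcal/mol of electronic energy to distort partner B into its transition-state shape at B3LYP-D3(BJ)/def2-SVP in the gas phase. Bringing the two into contact yields an electronic interaction energy of -27.7 kcal/mol between the two distorted partners at the transition state at B3LYP-D3(BJ)/def2-SVP in the gas phase. Among the frontier orbitals, the gap from the HOMO of partner B to the LUMO of partner A at B3LYP-D3(BJ)/def2-SVP, 6.0 eV, is larger than the gap from the HOMO of partner A to the LUMO of partner B at B3LYP-D3(BJ)/def2-SVP, 5.5 eV. By bond order is meant the Wiberg bond order in the IAO basis, by charge the IAO charge. Partner A has given up 0.25 e of charge at the transition state, and partner B has taken up 0.25 e of charge at the transition state. Within partner A, the calculation has C7-C9 with a bond order of 1.32 at the transition state, C6-C7 with a bond order of 1.35 and C9-C2 with a bond order of 1.50. The carbonyl group of partner B has C3-O5 with a bond order of 1.43. The forming bonds stand at C6-C3 with a bond order of 0.51 and C2-O5 with a bond order of 0.30. C6-C3 has covered 52% of the way to its product bond order, and C2-O5 has covered 31% of the way to its product bond order. The two forming bonds have made 41% of their change in bond order on average. The blind forecast that the transition state would be central holds: this is a central transition state.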